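From `[CH:3]#[N+:7][NH-:5].C/[CH:4]=[N:6]/c1ccc([N+](=O)[O-])cc1>>C[C@H:4]1[NH:5][N:7]=[CH:3][N:6]1c1ccc([N+](=O)[O-])cc1`, the bonds to account for: C3-N6 and N5-C4 are the two that form. C3-N7 drops from a triple bond to a double bond, and N6-C4 drops to a single bond. N7-N5 is drawn as a single line on both sides. Every other bond in the two molecules stays in place in the product.

The step drawn here, read from left to right, is a 1,3-dipolar cycloaddition of a nitrile imine to an imine.

Now the atoms, one at a time. The nitrile imine is a chain of three heavy atoms: C3, N7, N5. C3 is the carbon end and carries one hydrogen. N7 is the middle atom, with a formal positive charge and no substituent. N5 is the nitrogen end, with a formal negative charge and one hydrogen. This molecule has no other group anywhere.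

The imine has its double bond between C4 and N6. C4 bears a methyl group and one hydrogen. N6 bears an aryl group: a benzene ring with a nitro group para to the ring carbon attached to N6.

The pairing is carbon to nitrogen at both contacts: C3 goes onto N6, and N5 goes onto C4. At the saddle point the reacting atoms C3, N7, N5, C4 and N6 form a ring of five atoms.

Now walk around the drawn product: C4 to N5, N5 to N7, N7 to C3 by a double bond, C3 to N6, and N6 back to C4. That makes a five-membered ring of three nitrogens and two carbons. Each ring atom keeps what it brought: C3 its hydrogen, N5 its hydrogen, C4 its methyl group and hydrogen, N6 its aryl group. C4 now has four different neighbours and is a stereocentre in the drawn product. The formal charges on N7 and N5 are gone in the product, and the nitro group keeps its own pair. The change to hold in mind: two molecules go in, one ring comes out, and the aryl group on N6 and the methyl group on C4 sit on neighbouring ring atoms.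

Energies are electronic, at B3LYP-D3(BJ)/def2-SVP in the gas phase, counted from the complex of the two partners; how far a bond has come means the share made of its change in Wiberg bond order between the path's two ends. 9.8 kcal/mol up to the saddle point, -54.0 kcal/mol from end to end of the path. The saddle point has C3-N6 at 2.01 Å (bond order 0.36) and N5-C4 at 2.62 Å (bond order 0.13). At the saddle point the two forming bonds have come 22% of their way on the mean; its class, 39 steps computed alike, has a median of 21%, with eight of ten from 19% to 24%: this step lies inside that span. These steps split at their median reaction energy, -52.4 kcal/mol: the more downhill half has its saddle points at a median of 20%, the other half at 22%: 2 points apart, the more downhill half the less far along, but step by step the tie is weak (a correlation of +0.39 between reaction energy and progress; under +0.50): in this class the two halves do not part clearly; this step is of the more downhill half. Beside two other classes computed alike, from the most downhill on, each with its median reaction energy and the median of how far the bonds have come at its saddle points: this step's own class, 39 steps: -52.4 kcal/mol, 21%; 44 steps of the kind an uncatalysed four-centre hydrosilylation of an imine: -28.9 kcal/mol, 46%; 509 steps of the kind a Cope rearrangement: -2.0 kcal/mol, 49%. Eight of ten or more of the steps of this step's class keep within 3 points of its median; allow for as much on a next step of the class.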